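The forecaster had the two drawn structures, the bonds that change, the level and the medium, and nothing else: no energy, no distance, no view of the saddle point. The step on the page is `C[Si:8](C)(C)[CH2:6][C:4](c1ccoc1)=[O:7]>>C[Si:8](C)(C)[O:7][C:4](c1ccoc1)=[CH2:6]`. The step drawn here, read from left to right, is a 1,3-shift of a silyl group from carbon to oxygen. Read it the way one reads any scheme on a group meeting slide. Si8 carries three methyl groups and is bonded to C6. C6 is a methylene joined to the carbonyl carbon C4, and C4 also bears a furan ring, a five-membered ring with one oxygen, through one of its ring carbons. O7 is the carbonyl oxygen. Going from left to right, Si8-C6 breaks and Si8-O7 forms, while C4-O7 drops to a single bond and C6-C4 rises to a double bond. The furan ring is drawn the same on both sides.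

The forecaster pictured Si8 bridging C6 and O7 at the transition state. It reasoned that the furan ring on C4 should lower the barrier somewhat, but that the bridged geometry should force an acute angle at silicon. The forecaster guessed a figure for the free-energy barrier of a thermal shift with no base or catalyst. The forecaster expected Si8-C6 to be stretched beyond its normal length at the transition state. It expected Si8-O7 to be fairly short already because oxygen should engage silicon readily at long range. It reasoned that bond making and bond breaking should be comparably advanced, and it concluded that the transition state would be central.

A chemist holding this scheme wants three things from the calculation: the distances at silicon, the state of the bonds and the height of the climb. Take the carbon end of the shift, where the calculation starts from an Si8-C6 distance of 1.92 Å at the reactant end of the path and then arrives at an Si8-C6 distance of 2.29 Å at the transition state. The forecast of 2.30 Å for Si8-C6 was 0.01 Å too long, which counts as a hit. The oxygen end runs the other way, with an Si8-O7 distance of 1.70 Å at the product end of the path set beside an Si8-O7 distance of 1.98 Å at the transition state. On that distance, the forecast of 2.05 Å for Si8-O7 was 0.07 Å too long, which counts as a hit.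

Next come the bonds themselves. The charges are IAO charges and the bond orders are of Wiberg's kind, in the IAO basis, at B3LYP-D3(BJ)/def2-SVP. The two bonds at silicon stand at an Si8-O7 bond order of 0.41 at the transition state and an Si8-C6 bond order of 0.37. Alongside these the calculation has a C6-C4 bond order of 1.35 and a C4-O7 bond order of 1.33. Si8-O7 has made 53% of its change in bond order, and Si8-C6 has made 55% of its change in bond order. On average the two forming and breaking bonds stand at 54% of their change in bond order, with a synchronicity of 0.99 at the transition state. Si8-C6 and Si8-O7 are about equally far along at the transition state. The path runs in one stage. As for the look of the saddle point, the blind forecast that the transition state would be central holds: this is a central transition state.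

The charges on the atoms at the heart of the shift come after that. Silicon starts with 1.12 e on Si8 at the reactant end of the path and moves on to 1.20 e on Si8 at the transition state. The oxygen starts with -0.45 e on O7 at the reactant end of the path and moves on to -0.53 e on O7 at the transition state. The methylene carbon starts with -0.57 e on C6 at the reactant end of the path and moves on to -0.53 e on C6 at the transition state.

That leaves the energy. What follows is free energy (low modes after Grimme, 1 atm) at ωB97M-V/def2-TZVP on geometries from B3LYP-D3(BJ)/def2-SVP in the gas phase wherever nothing else is named, with each barrier counted from the reactant at its lowest located minimum. For the whole step, the calculation arrives at a reaction energy in free energy (low modes after Grimme, 1 atm) between the separate, relaxed molecules of the two sides at ωB97M-V/def2-TZVP//B3LYP-D3(BJ)/def2-SVP in the gas phase that comes to -9.5 kcal/mol. Two solvents are worth a look before the climb itself. Going from the gas phase to the SMD (solvation model based on density) continuum model of toluene at B3LYP-D3(BJ)/def2-SVP, in electronic energy, moves the barrier, counted from the reactant at its lowest located minimum, by 0.6 kcal/mol, which counts as about the same. Going from the gas phase to the SMD (solvation model based on density) continuum model of acetonitrile at B3LYP-D3(BJ)/def2-SVP, in electronic energy, raises the barrier, counted from the reactant at its lowest located minimum, by 1.4 kcal/mol. The height of the climb is the figure anyone planning this step would turn to. Keeping the structures of the saddle point and of the minima on both sides as B3LYP-D3(BJ)/def2-SVP gave them, the barrier in free energy (low modes after Grimme, 1 atm) above the reactant at its lowest located minimum in the gas phase is 33.0 kcal/mol at B3LYP-D3(BJ)/def2-SVP, 31.3 kcal/mol at B3LYP/6-31G(d), 32.1 kcal/mol at PBE0-D3(BJ)/def2-SVP, 35.8 kcal/mol at ωB97X-D/6-311+G(d,p) and 29.5 kcal/mol at ωB97M-V/def2-TZVP. The blind forecast of 30.0 kcal/mol for the barrier in free energy (low modes after Grimme, 1 atm) above the reactant at its lowest located minimum at ωB97M-V/def2-TZVP//B3LYP-D3(BJ)/def2-SVP in the gas phase was 0.5 kcal/mol too high, which counts as a hit.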